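Two bonds have to be made and two broken in `Cl[C:6]1=[CH:13][CH2:1][CH2:3][CH:9]=[CH:12]1.N#C/[CH:2]=[CH:4]\C#N>>Cl[c:6]1[cH:13][cH:1][cH:3][cH:9][cH:12]1.N#C[CH2:2][CH2:4]C#N`. H1-C2 and H3-C4 form; H1-C1 and C3-H3 break.

The step drawn here, read from left to right, is a transfer of two hydrogens from a dihydroarene to an alkene, drawn as one step.

What is the molecule that gives up the hydrogens? `Cl[C:6]1=[CH:13][CH2:1][CH2:3][CH:9]=[CH:12]1` is a six-membered ring of carbon atoms, running C6, C13, C1, C3, C9, C12 and back to C6. C6-C13 and C9-C12 are drawn as double bonds, joined through the single bond C12-C6. C1 and C3 are two methylene carbons bonded to each other, C1 also to C13 and C3 also to C9. C1 bears H1 and C3 bears H3, and each bears one further hydrogen. Chlorine stands on C6, while C13, C12 and C9 bear one hydrogen each.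

What receives them? `N#C/[CH:2]=[CH:4]\C#N` is an alkene of two carbons, with C2-C4 as its double bond. C2 and C4 each bear one hydrogen and one cyano group, and the two cyano groups are drawn cis.

Which hydrogen goes to which carbon? H1 passes from C1 to C2, and H3 passes from C3 to C4. Both hydrogens leave carbons bonded to each other and arrive at carbons bonded to each other.

What becomes of the other bonds? C2-C4 drops to a single bond. C1-C3, C1-C13, C3-C9 and C12-C6 gain double-bond character, and C9-C12 and C6-C13, drawn double in the reactant, become bonds of a benzene ring.

What is new in the products? `Cl[c:6]1[cH:13][cH:1][cH:3][cH:9][cH:12]1` is chlorobenzene, in which C1 and C3 each bear one hydrogen. In `N#C[CH2:2][CH2:4]C#N`, C2 and C4 are methylene carbons, each bearing a cyano group.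

Gas phase, electronic energies, barriers from the separated molecules; the geometries come from B3LYP-D3(BJ)/def2-SVP. Between B3LYP-D3(BJ)/def2-SVP and B3LYP-D3(BJ)/def2-TZVP this step's barrier moves by +3.4 kcal/mol: from 20.8 kcal/mol to 24.2 kcal/mol. Over 33 steps of the class, computed alike, that change has a median of +4.1 kcal/mol; its middle eight tenths run from +3.4 kcal/mol to +4.9 kcal/mol: this step lies at the lower edge of that span. Add the class's median to a barrier at B3LYP-D3(BJ)/def2-SVP: in eight of ten or more of these steps the sum lay within 0.8 kcal/mol of the barrier at B3LYP-D3(BJ)/def2-TZVP; on a next step of the class allow for as much. For this step the sum is 24.9 kcal/mol and the barrier at B3LYP-D3(BJ)/def2-TZVP 24.2 kcal/mol: 0.7 kcal/mol apart, within the allowance; without the median added the miss is 3.4 kcal/mol; this step is one of the 33 steps counted. On the same geometries the more reliable ωB97M-V/def2-TZVP gives this step a barrier of 31.6 kcal/mol.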